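`O=[C:1]=[CH:6]F.BrC=[C:7]=[O:2]`

Fluorine sits on C6, directly beside the central carbon C1 of its ketene, and bromine sits on the terminal carbon bound to C7, whose other neighbour is O2: `O=[C:1]=[CH:6]F.BrC=[C:7]=[O:2]>>O=[C:1]1[C@H:6](F)/[C:7](=C/Br)[O:2]1`. The product carries a four-membered lactone ring, with fluorine on a ring carbon and bromine at the far end of an exocyclic carbon-carbon double bond. Two bonds form, C6-C7 and C1-O2, while C6-C1 and C7-O2 each drop to a single bond. As drawn, from left to right, this step is a [2+2] cycloaddition of two ketenes to a 4-alkylidene beta-lactone (the diketene type).

From the structures alone, the forecaster reasoned that the terminal carbon of one ketene would attack the central carbon of the other. It reasoned that fluorine should make C6 less nucleophilic and raise the barrier somewhat. The forecaster thought that bromine would help by induction as negative charge reached O2. It argued that no solvation would assist the polar transition state. For the reaction energy, the forecaster argued that two new sigma bonds should repay the loss of two cumulated double bonds, but that the four-membered ring should give much of that gain back. It expected the halogens to alter this only slightly.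

To put figures on the step, what follows is electronic energy at ωB97M-V/def2-TZVP on geometries from B3LYP-D3(BJ)/def2-SVP in the gas phase wherever nothing else is named, with each barrier counted from the separated molecules. For this saddle point the calculation gives a 10.5 kcal/mol barrier in electronic energy above the separated molecules at ωB97M-V/def2-TZVP//B3LYP-D3(BJ)/def2-SVP in the gas phase. The blind forecast of 31.0 kcal/mol for the barrier in electronic energy above the separated molecules at ωB97M-V/def2-TZVP//B3LYP-D3(BJ)/def2-SVP in the gas phase lies 20.5 kcal/mol over the calculated value.

Zero-point energy is the vibrational energy that a molecule keeps even in its lowest vibrational state. Next on the ladder of energy kinds comes an 11.7 kcal/mol barrier in electronic energy with zero-point energy above the separated molecules at ωB97M-V/def2-TZVP//B3LYP-D3(BJ)/def2-SVP in the gas phase. One rung on stands an 11.1 kcal/mol barrier in enthalpy above the separated molecules at ωB97M-V/def2-TZVP//B3LYP-D3(BJ)/def2-SVP in the gas phase. The following rung brings a 23.5 kcal/mol barrier in free energy (harmonic, 1 atm) above the separated molecules at ωB97M-V/def2-TZVP//B3LYP-D3(BJ)/def2-SVP in the gas phase. A separate treatment of the soft vibrations yields a 24.0 kcal/mol barrier in free energy (low modes after Grimme, 1 atm) above the separated molecules at ωB97M-V/def2-TZVP//B3LYP-D3(BJ)/def2-SVP in the gas phase. Restating these two for another standard state gives a 21.6 kcal/mol barrier in free energy (harmonic, 1 M) above the separated molecules at ωB97M-V/def2-TZVP//B3LYP-D3(BJ)/def2-SVP in the gas phase and a 22.1 kcal/mol barrier in free energy (low modes after Grimme, 1 M) above the separated molecules at ωB97M-V/def2-TZVP//B3LYP-D3(BJ)/def2-SVP in the gas phase.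

The same saddle point also has a second starting place for its count. On this second count the climb comes to a 13.2 kcal/mol barrier in electronic energy above the complex of the two partners at ωB97M-V/def2-TZVP//B3LYP-D3(BJ)/def2-SVP in the gas phase. With the soft vibrations treated separately, the figure is a 15.8 kcal/mol barrier in free energy (low modes after Grimme, 1 atm) above the complex of the two partners at ωB97M-V/def2-TZVP//B3LYP-D3(BJ)/def2-SVP in the gas phase.

The path ends at the lactone. Its far end lies at a reaction energy of -39.5 kcal/mol in electronic energy between the minima at the two ends of the path at ωB97M-V/def2-TZVP//B3LYP-D3(BJ)/def2-SVP in the gas phase. The same two ends also carry a reaction energy of -36.8 kcal/mol in electronic energy between the minima at the two ends of the path at B3LYP-D3(BJ)/def2-SVP in the gas phase. A further figure for the step is a reaction energy of -42.3 kcal/mol in electronic energy between the separate, relaxed molecules of the two sides at ωB97M-V/def2-TZVP//B3LYP-D3(BJ)/def2-SVP in the gas phase. The blind forecast of -25.0 kcal/mol for the reaction energy in electronic energy between the separate, relaxed molecules of the two sides at ωB97M-V/def2-TZVP//B3LYP-D3(BJ)/def2-SVP in the gas phase lies 17.3 kcal/mol over the calculated value.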